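Which bonds have to be made and broken in `CC[C:4](=O)[O:7]/[CH:8]=[N:6]/c1ccc(C(=O)OC)cc1>>CC[C:4](=O)[N:6](c1ccc(C(=O)OC)cc1)[CH:8]=[O:7]`? By the labels, N6-C4 forms and O7-C4 breaks. As drawn, from left to right, this step is a Mumm rearrangement. On the left C4, the carbonyl carbon of the propanoyl group, is tied to O7, and O7 is tied to C8; on the right C4 is tied to N6, and C8 keeps both N6 and O7. In the same step C8-O7 rises to a double bond and C8-N6 drops to a single bond. N6 carries the benzene ring with its ester group on both sides of the arrow.

That settles the bonds. What has to be known before anyone can quote the barrier of this step? Which kind of energy is meant? Counted from what? At which level of theory?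

A convention has to come first: unless something else is named, an energy here is an electronic energy at ωB97M-V/def2-TZVP on geometries from B3LYP-D3(BJ)/def2-SVP in the gas phase and a barrier is counted from the reactant at its lowest located minimum. On that footing the saddle point stands at a barrier that comes to 24.4 kcal/mol above the reactant at its lowest located minimum, in electronic energy at ωB97M-V/def2-TZVP//B3LYP-D3(BJ)/def2-SVP in the gas phase.

What happens once vibration enters the count? With the zero-point term the calculation has a barrier that comes to 23.7 kcal/mol above the reactant at its lowest located minimum, in electronic energy with zero-point energy at ωB97M-V/def2-TZVP//B3LYP-D3(BJ)/def2-SVP in the gas phase. Enthalpy is the next kind to ask about, and for it the step has a barrier that comes to 23.3 kcal/mol above the reactant at its lowest located minimum, in enthalpy at ωB97M-V/def2-TZVP//B3LYP-D3(BJ)/def2-SVP in the gas phase.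

Free energy demands two further choices, and a careful reader asks for both. The harmonic treatment brings a barrier that comes to 24.5 kcal/mol above the reactant at its lowest located minimum, in free energy (harmonic, 1 atm) at ωB97M-V/def2-TZVP//B3LYP-D3(BJ)/def2-SVP in the gas phase. The low modes handled after Grimme bring a barrier that comes to 24.2 kcal/mol above the reactant at its lowest located minimum, in free energy (low modes after Grimme, 1 atm) at ωB97M-V/def2-TZVP//B3LYP-D3(BJ)/def2-SVP in the gas phase.

The standard state of a dissolved species is the reference concentration at which its free energy is quoted. With that reference the harmonic treatment brings a barrier that comes to 24.5 kcal/mol above the reactant at its lowest located minimum, in free energy (harmonic, 1 M) at ωB97M-V/def2-TZVP//B3LYP-D3(BJ)/def2-SVP in the gas phase. The treatment after Grimme brings a barrier that comes to 24.2 kcal/mol above the reactant at its lowest located minimum, in free energy (low modes after Grimme, 1 M) at ωB97M-V/def2-TZVP//B3LYP-D3(BJ)/def2-SVP in the gas phase.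

Does the same check hold on the level that produced the geometries? For the zero-point term, going from electronic energy to electronic energy with zero-point energy at B3LYP-D3(BJ)/def2-SVP in the gas phase moves the barrier, counted from the reactant at its lowest located minimum, by 0.7 kcal/mol: the two values count as about the same. For the free energy with the low modes after Grimme and the concentration reference, going from electronic energy to free energy (low modes after Grimme, 1 M) at B3LYP-D3(BJ)/def2-SVP in the gas phase moves the barrier, counted from the reactant at its lowest located minimum, by 0.2 kcal/mol: the two values count as about the same.

One variable remains to be tested: what does the electronic method do when the structures stay untouched? Side by side, with the saddle point and the minima on both sides kept as optimised at B3LYP-D3(BJ)/def2-SVP, the barrier in electronic energy above the reactant at its lowest located minimum in the gas phase comes to 21.8 kcal/mol at B3LYP-D3(BJ)/def2-SVP, 26.2 kcal/mol at M06-2X/6-311+G(d,p), 24.7 kcal/mol at ωB97X-D/def2-SVP and 24.4 kcal/mol at ωB97M-V/def2-TZVP. Each shift can also be stated on its own terms. For the first method, set against B3LYP-D3(BJ)/def2-SVP, M06-2X/6-311+G(d,p)//B3LYP-D3(BJ)/def2-SVP raises the barrier, counted from the reactant at its lowest located minimum, by 4.4 kcal/mol; both barriers are in electronic energy in the gas phase. For the second, set against B3LYP-D3(BJ)/def2-SVP, ωB97X-D/def2-SVP//B3LYP-D3(BJ)/def2-SVP raises the barrier, counted from the reactant at its lowest located minimum, by 2.9 kcal/mol; both barriers are in electronic energy in the gas phase.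

Where does the step lead?

The path has a -13.8 kcal/mol reaction energy between the minima at the two ends of the path, in electronic energy at ωB97M-V/def2-TZVP//B3LYP-D3(BJ)/def2-SVP in the gas phase.

The step shows a -15.7 kcal/mol reaction energy between the minima at the two ends of the path, in electronic energy at B3LYP-D3(BJ)/def2-SVP in the gas phase.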